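In `CC[C@@H]1[C@@H](C=O)[C@@H:5]2[CH:8]=[N:4][C@H:1]1[N:6]=[N:2]2>>CC[C@@H]1[C@@H](C=O)[CH:5]=[CH:8][N:4]=[CH:1]1.[N:2]#[N:6]`, a formyl group stands on the ring carbon next to C5 and an ethyl group on the ring carbon next to C1, and these two substituted carbons are bonded to each other. C1, C5 and C8 each bear a single hydrogen, and N2, N4 and N6 bear none. C1 and C5 are the bridgeheads of the bicycle, and three bridges of two atoms each run between them: N6 and N2, joined by a double bond; N4 and C8, also joined by a double bond; and the pair of carbons with the two substituents.

The step drawn here, read from left to right, is a retro-Diels-Alder loss of dinitrogen from the bicyclic adduct of an azine and an alkene.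

Read from the structures, C5-N2 breaks and N6-C1 breaks, which frees the nitrogen pair as a molecule of its own. N2-N6 rises to a triple bond. C5-C8 rises to a double bond and C1-N4 rises to a double bond, while N4-C8 drops to a single bond. The remaining atoms make up a six-membered ring that holds one nitrogen, and the formyl and ethyl groups stay on their carbons.

The saddle point and the minima on both sides were optimised at B3LYP-D3(BJ)/def2-SVP in the gas phase; each further level here is a single point on those geometries. How high does the saddle point stand above the reactant? What number does each level give for it on the same structures? And what reaction energy goes with each level?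

For the numbers that come next, the level is B3LYP-D3(BJ)/def2-SVP in the gas phase and the energies are given in electronic energy, unless something else is named; a barrier is counted from the reactant at its lowest located minimum. For the geometry's own level, the calculation finds a barrier above the reactant at its lowest located minimum, in electronic energy at B3LYP-D3(BJ)/def2-SVP in the gas phase that comes to 7.5 kcal/mol. The first single point yields a barrier above the reactant at its lowest located minimum, in electronic energy at B3LYP/6-31G(d)//B3LYP-D3(BJ)/def2-SVP in the gas phase that comes to 7.2 kcal/mol. The second comes out with a barrier above the reactant at its lowest located minimum, in electronic energy at M06-2X/def2-TZVP//B3LYP-D3(BJ)/def2-SVP in the gas phase that comes to 9.5 kcal/mol. The third arrives at a barrier above the reactant at its lowest located minimum, in electronic energy at ωB97M-V/def2-TZVP//B3LYP-D3(BJ)/def2-SVP in the gas phase that comes to 10.8 kcal/mol.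

Now the two sides of the step. The relaxed products and the reactant stand apart by a reaction energy of -30.3 kcal/mol between the separate, relaxed molecules of the two sides, in electronic energy at B3LYP-D3(BJ)/def2-SVP in the gas phase. The first single point has a reaction energy of -33.1 kcal/mol between the separate, relaxed molecules of the two sides, in electronic energy at B3LYP/6-31G(d)//B3LYP-D3(BJ)/def2-SVP in the gas phase. The second has a reaction energy of -35.7 kcal/mol between the separate, relaxed molecules of the two sides, in electronic energy at M06-2X/def2-TZVP//B3LYP-D3(BJ)/def2-SVP in the gas phase. The third has a reaction energy of -33.5 kcal/mol between the separate, relaxed molecules of the two sides, in electronic energy at ωB97M-V/def2-TZVP//B3LYP-D3(BJ)/def2-SVP in the gas phase.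

Each single-point barrier can now be set beside the one from the geometry's own level, in the same sequence. In electronic energy in the gas phase, the change from B3LYP-D3(BJ)/def2-SVP to B3LYP/6-31G(d)//B3LYP-D3(BJ)/def2-SVP moves the barrier, counted from the reactant at its lowest located minimum, by 0.3 kcal/mol, which counts as about the same. In electronic energy in the gas phase, the change from B3LYP-D3(BJ)/def2-SVP to M06-2X/def2-TZVP//B3LYP-D3(BJ)/def2-SVP raises the barrier, counted from the reactant at its lowest located minimum, by 2.0 kcal/mol. In electronic energy in the gas phase, the change from B3LYP-D3(BJ)/def2-SVP to ωB97M-V/def2-TZVP//B3LYP-D3(BJ)/def2-SVP raises the barrier, counted from the reactant at its lowest located minimum, by 3.3 kcal/mol.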